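`C[C@H:3]1[CH:8]=[C:9](c2ccccc2F)[O:2]1`

Bonds to sort out, by label: O2-C3, O2-C9, C8-C3 and C9-C8, all of them in this step: `C[C@H:3]1[CH:8]=[C:9](c2ccccc2F)[O:2]1>>C/[CH:3]=[CH:8]/[C:9](c1ccccc1F)=[O:2]`. As drawn, from left to right, this step is a four-electron ring opening of a 2H-oxete.

The reactant, `C[C@H:3]1[CH:8]=[C:9](c2ccccc2F)[O:2]1`, is a four-membered ring of O2, C3, C8 and C9. Walking round it: O2 is the one heteroatom in the ring, joined by single bonds to C3 and C9. C3 is the saturated ring carbon. Besides its two ring bonds it carries a methyl group and one hydrogen, and it is the one stereocentre of the molecule. C8 carries one hydrogen and is double-bonded to C9. C9 carries the aryl group, an ortho-fluorophenyl ring, so this carbon has three partners: O2, C8 and the aryl ring. The fluorine stands on the aryl carbon adjacent to the point of attachment. No bond that changes in this step touches that aryl ring, and none touches the methyl group.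

Now the bookkeeping. One connection between atoms is lost: O2-C3 breaks. No connection appears between atoms that were unbonded, so the four atoms stay linked as a chain, O2 to C9 to C8 to C3. The other three bonds change order along that chain: O2-C9 rises to a double bond, C8-C3 rises to a double bond, and C9-C8 drops to a single bond.

What is new in the product, `C/[CH:3]=[CH:8]/[C:9](=[O:2])c1ccccc1F`, is an open chain with a carbonyl group at C9, which keeps the aryl group, and a trans alkene between C8 and C3, with the methyl group on C3. The stereocentre is gone.

Counted from the reactant at its lowest located minimum; in this class one molecule passes through the saddle point; all at B3LYP-D3(BJ)/def2-SVP, geometries and harmonic frequencies too, as an ideal gas at 298.15 K and 1 atm. From electronic to Gibbs free energy a barrier adds three changes: zero-point energy, thermal enthalpy, and entropy times minus the temperature. This reaction's barrier: 23.0 kcal/mol in electronic energy, 20.7 kcal/mol in free energy; the correction is -2.3 kcal/mol. One molecule keeps its translation and nearly all its rotation: the entropy term alone comes to -0.6 kcal/mol. 212 reactions of the class are counted: their median correction is -1.9 kcal/mol, and four of five run from -2.6 kcal/mol to -1.0 kcal/mol; here it lies inside that range. Among these reactions a correction of -1.9 kcal/mol brought the electronic barrier to the one in free energy, within a margin of 0.9 kcal/mol, in at least four cases in five. Here: 23.0 kcal/mol less 1.9 kcal/mol leaves 21.1 kcal/mol, against 20.7 kcal/mol computed: 0.4 kcal/mol apart, inside the margin.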